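`CC(C)C[C:4]([C:7](C)=[O:8])=[C:9]=[O:1].[CH2:3]=[O:2]`

What does the group on C4 do to the barrier and to the transition state when formaldehyde adds across the two ends of this reactant? The two reactions differ in one group: C4 carries an isobutyl group in `CC(C)C[C:4]([C:7](C)=[O:8])=[C:9]=[O:1]` and an oxazol-2-yl group in `C[C:7](=[O:8])[C:4](c1ncco1)=[C:9]=[O:1]`. The isobutyl member is drawn as `CC(C)C[C:4]([C:7](C)=[O:8])=[C:9]=[O:1].[CH2:3]=[O:2]>>CC(C)C[C:4]1=[C:7](C)[O:8][CH2:3][O:2][C:9]1=[O:1]`, and the oxazol-2-yl member as `C[C:7](=[O:8])[C:4](c1ncco1)=[C:9]=[O:1].[CH2:3]=[O:2]>>C[C:7]1=[C:4](c2ncco2)[C:9](=[O:1])[O:2][CH2:3][O:8]1`.

In both, two bonds form and a ring closes: O8, the carbonyl oxygen, bonds to C3 of formaldehyde, and C9 bonds to O2 of formaldehyde. C7-C4 rises to a double bond, while O8-C7, C4-C9 and C3-O2 each drop to a single bond. C4 itself forms no new bond, and the group on it stands right next to C9, which does.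

Four questions are open. How high is the barrier with each group? How far has each new bond come at the transition state? How evenly do the two bonds change? Where does the step end?

For the energies, the level is ωB97M-V/def2-TZVP//B3LYP-D3(BJ)/def2-SVP in the gas phase and the energies are given in electronic energy, unless something else is named; a barrier is counted from the separated molecules. Going from the oxazol-2-yl member to the isobutyl member raises the barrier in electronic energy above the separated molecules at ωB97M-V/def2-TZVP//B3LYP-D3(BJ)/def2-SVP in the gas phase by 1.2 kcal/mol, from 5.3 kcal/mol to 6.5 kcal/mol.

Now to the transition states, where bond orders are Wiberg bond orders in the IAO basis, at B3LYP-D3(BJ)/def2-SVP. C9-O2 is the new bond beside the changed group, and O8-C3 closes the ring at the other end of the reacting chain. Which of them has come further in the oxazol-2-yl member? C9-O2 and O8-C3 are about equally far along at the transition state of the oxazol-2-yl member. And in the isobutyl member? O8-C3 and C9-O2 are about equally far along at the transition state of the isobutyl member. Set side by side, the two members are about the same in the mean share of their change in bond order that the two forming bonds have made, the share of its change in bond order that O8-C3 has made and the share of its change in bond order that C9-O2 has made, all at the transition state. As for the place on the path, the transition state is early in both members.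

How evenly do the two bonds change? The calculation finds a synchronicity of 0.98 at the transition state of the oxazol-2-yl member and a synchronicity of 0.93 at the transition state of the isobutyl member.

Where does the step end? The reaction energy in electronic energy between the separate, relaxed molecules of the two sides at ωB97M-V/def2-TZVP//B3LYP-D3(BJ)/def2-SVP in the gas phase for the oxazol-2-yl member, -34.8 kcal/mol, is higher than that for the isobutyl member, -36.0 kcal/mol.

Beside the first pair of barriers stands a second pair: the barrier in electronic energy above the separated molecules at B3LYP-D3(BJ)/def2-SVP in the gas phase for the oxazol-2-yl member, 0.7 kcal/mol, is lower than that for the isobutyl member, 2.2 kcal/mol.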